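At the reactant end of the path stand two molecules, the nitrone `C=C/[CH:3]=[N+:9](/C)[O-:7]` and the carbonyl partner `C[CH:6]=[O:1]`. In the nitrone, C3 carries the vinyl group and is joined by a double bond to N9; N9 carries a methyl group and the formal positive charge, and O7, single-bonded to N9, carries the formal negative charge. In the partner, C6 bears a methyl group and a hydrogen and is double-bonded to O1. The atoms C3, N9 and O7 make up the chain of the dipole, and C6 and O1 are the two atoms that add across its ends.

The product as drawn is `C=C[C@@H:3]1[N:9](C)[O:7][C@H:6](C)[O:1]1`. Its ring has five atoms, C3, N9, O7, C6 and O1 read around it, and it carries no formal charges. Two bonds form, C3-O1 and O7-C6. O1 comes from the partner and O7 from the nitrone, so each new bond joins a carbon of one molecule to an oxygen of the other. In the drawing, C3-N9 drops to a single bond, and O1-C6 drops to a single bond.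

The step drawn here, read from left to right, is a 1,3-dipolar cycloaddition of a nitrone to a carbonyl group. The path followed here is the exo one: at the transition state the methyl group on C6 points away from N9, the middle atom of the dipole.

For what comes next, energies are given in electronic energy at B3LYP-D3(BJ)/def2-SVP in the gas phase, unless something else is named, and a barrier is counted from the complex of the two partners. Throughout, bond orders are Wiberg bond orders in the IAO basis.

Two pairs of atoms carry the story: C3 with O1, and O7 with C6. At 3% of the stretch of the path in which the bonds change the electronic energy at B3LYP-D3(BJ)/def2-SVP in the gas phase is 3.5 kcal/mol above the complex of the two partners, with C3-O1 at 2.61 Å (bond order 0.03), O7-C6 at 2.35 Å (0.10).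

Where on the stretch does the transition state lie? The transition state lies at 61% of the stretch of the path in which the bonds change. How high is the barrier there? The climb comes out as a 17.9 kcal/mol barrier in electronic energy above the complex of the two partners at B3LYP-D3(BJ)/def2-SVP in the gas phase. Beside it stands a 15.5 kcal/mol barrier in electronic energy above the complex of the two partners at ωB97M-V/def2-TZVP//B3LYP-D3(BJ)/def2-SVP in the gas phase. How far have the two forming bonds changed by then? The two forming bonds have made 48% of their change in bond order at the transition state, on average: by that measure (under 40% early, over 60% late) it is central; where it lies on the way, in per cent of the stretch, is another measure. Along the path the bonds change in one stage.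

Beyond the saddle point, C3-O1 and O7-C6 are again the bonds to look at. At 75% of the stretch of the path in which the bonds change the electronic energy at B3LYP-D3(BJ)/def2-SVP in the gas phase is 14.9 kcal/mol above the complex of the two partners, with C3-O1 at 1.83 Å (bond order 0.54), O7-C6 at 1.62 Å (0.73). The point at 75% of that stretch is not the path's end: its energy stands 16.8 kcal/mol above the minimum at the product end of the path. The step has a reaction energy of -1.9 kcal/mol in electronic energy between the minima at the two ends of the path at B3LYP-D3(BJ)/def2-SVP in the gas phase. B3LYP-D3(BJ)/def2-SVP puts this step's reaction energy too high: on the same geometries ωB97M-V/def2-TZVP gives -11.0 kcal/mol.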